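Which bonds change in this step, and what is its barrier? As drawn, `CO[C:1]1=[N:4][C@H:3](C2CCC2)[CH2:2]1>>CO[C:1](/[N:4]=[CH:3]/C1CCC1)=[CH2:2]` carries a methoxy group on C1, a cyclobutyl group on C3 and a methylene group at C2. The step drawn here, read from left to right, is a four-electron ring opening of a 1-azetine.

The reactant, `CO[C:1]1=[N:4][C@H:3](C2CCC2)[CH2:2]1`, holds a four-membered ring of three carbons and one nitrogen. Round that ring, C1 is double-bonded to N4, N4 is singly bonded to C3, C3 is singly bonded to C2, and C2 is singly bonded back to C1. C1 bears the oxygen of the methoxy group and carries no hydrogen. C3 bears one hydrogen and the cyclobutyl group, and as drawn it is a stereocentre. C2 bears two hydrogens. The cyclobutyl group is a second four-membered ring, all of carbon, joined to C3 by a single bond. The bonds within both groups stay as drawn.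

C2-C3 breaks, and this is the one bond lost in the step; it opens the ring. C1-N4 drops to a single bond. C2-C1 rises to a double bond, and N4-C3 rises to a double bond as well.

The product, `[CH2:2]=[C:1](/[N:4]=[CH:3]/C1CCC1)OC`, is open at the former ring: C2 is now a terminal methylene carbon, C1 bears the methoxy group between C2 and N4, and C3, with its hydrogen and its cyclobutyl group, is no longer a stereocentre and stands in a double bond drawn E.

The geometries come from B3LYP-D3(BJ)/def2-SVP; the barriers, electronic energies in the gas phase, count from the reactant at its lowest located minimum. From B3LYP/def2-SVP to B3LYP-D3(BJ)/def2-SVP this step's barrier goes from 34.7 kcal/mol to 35.4 kcal/mol: by +0.7 kcal/mol. The 328 steps of its class computed alike show -0.3 kcal/mol in the median for that change, eight of ten between -1.3 kcal/mol and +0.3 kcal/mol: this step lies over the upper end of that span. The class's median move, -0.3 kcal/mol, is small: what counts on a next step of this class computed alike is the allowance: the barrier at B3LYP/def2-SVP with the median added came within 1.0 kcal/mol of the barrier at B3LYP-D3(BJ)/def2-SVP in eight of ten or more of these steps. Held against this step: the sum, 34.4 kcal/mol, lies 1.0 kcal/mol from the barrier at B3LYP-D3(BJ)/def2-SVP, 35.4 kcal/mol: inside the allowance.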